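The forecaster saw the two drawn structures, the bonds that change, the method and the medium; it saw no geometry, no energy and no bond order. The reactant is `CN(C)C(C)(O)C#N`, with labels `C[N:8](C)[C:9](C)(O)[C:6]#[N:7]`. Carbon C9 carries a methyl group, a hydroxyl group, the dimethylamino nitrogen N8 and the cyano carbon C6, which is triply bonded to N7. The product is `C[N:8](C)[C:6]1=[N:7][C:9]1(C)O`, in which C6, N7 and C9 make up a three-membered ring. To get there, C9-N8 breaks, N8-C6 forms and C9-N7 forms, while the bond between C6 and N7 is drawn triple on one side and double on the other. The amino group thus moves from one carbon to its neighbour, and the cyano nitrogen closes onto the carbon that the amino group has left.

The forecaster reasoned that C9 would take on positive character as the amino group departs, and that the lone pair of the hydroxyl oxygen could ease this cleavage. It pictured N8 bridging both carbons with its lone pair during the shift, so that the migration would stay bound and not dissociate. The forecaster judged the cyano group a poor partner, expecting that its carbon would have to rehybridise and its nitrogen would have to bend. The forecaster thought that nothing in the reactant would be prepared for this motion, and that the medium would offer no help. The barrier was therefore expected to be very high. For the geometry, the forecaster argued that the small ring would close only at the end of the path. The bond from C9 to N8 should then be stretched at the saddle point, and the contact from C9 to N7 should still be long. With bond changes of both kinds under way, the transition state was expected to lie in the middle of the path.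

In the optimised saddle point the reacting atoms C6, N7, C9 and N8 form a ring of four atoms. The breaking bond starts from a C9-N8 distance of 1.46 Å at the reactant end of the path, and the saddle point shows a C9-N8 distance of 2.08 Å at the transition state. The forecast of 1.95 Å for C9-N8 is 0.13 Å shorter than the calculated value and counts as a hit. The ring-closing contact comes next: the calculation places a C9-N7 distance of 2.50 Å, against a C9-N7 distance of 1.49 Å at the product end of the path. On this contact, the blind forecast of 2.05 Å for C9-N7 at the transition state is 0.45 Å shorter than the calculated value. The migrating nitrogen has an N8-C6 distance of 1.55 Å, to be set beside an N8-C6 distance of 1.34 Å at the product end of the path.

How far has each bond come? For this question, bond orders are Wiberg bond orders in the IAO basis and charges are IAO charges, at B3LYP-D3(BJ)/def2-SVP. By this count, C9-N8 has covered 64% of the way to its product bond order at the transition state, and N8-C6 has covered 56% of the way to its product bond order. For the ring closure, C9-N7 has covered 9% of the way to its product bond order. The bond of the cyano group stands at a bond order of 2.22 for C6-N7. The nitrogen N7 carries -0.23 e on N7 at the reactant end of the path and -0.50 e on N7 at the transition state. For the three bonds as a set, on average the three forming and breaking bonds stand at 43% of their change in bond order, and the computed structure has a synchronicity of 0.60 at the transition state. As to the place of the saddle point on the path, the blind forecast that the transition state would be central holds: the transition state is central.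

The energies remain, and their convention is this: unless something else is named, an energy here is an electronic energy at ωB97M-V/def2-TZVP on geometries from B3LYP-D3(BJ)/def2-SVP in the gas phase, and a barrier is counted from the minimum at the reactant end of the path. The product side lies at an 18.2 kcal/mol reaction energy in electronic energy between the minima at the two ends of the path at ωB97M-V/def2-TZVP//B3LYP-D3(BJ)/def2-SVP in the gas phase. The climb to the saddle point comes out as a 70.7 kcal/mol barrier in electronic energy above the minimum at the reactant end of the path at ωB97M-V/def2-TZVP//B3LYP-D3(BJ)/def2-SVP in the gas phase. The blind forecast of 52.0 kcal/mol for the barrier in electronic energy above the minimum at the reactant end of the path at ωB97M-V/def2-TZVP//B3LYP-D3(BJ)/def2-SVP in the gas phase lies 18.7 kcal/mol under the calculated value.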